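How high is the barrier of this step, and how much of its transition state can somebody work out from the structures alone?

Let us begin with what the forecaster could see, and what it could not. It saw the structures and the bonds that change, and it saw no number of the calculation. The drawn reaction is `C[N+:1](=[CH2:3])[N-:9]C(=O)C(F)(F)F.C/[CH:7]=[CH:4]\OC(F)(F)F>>C[N:1]1[CH2:3][C@@H:7](C)[C@@H:4](OC(F)(F)F)[N:9]1C(=O)C(F)(F)F`.

As drawn, from left to right, this step is a 1,3-dipolar cycloaddition of an azomethine imine to an alkene.

Partner A is `[CH2:3]=[N+:1](C)[N-:9]C(=O)C(F)(F)F`, which bears N1, C3 and N9, and partner B is `C/[CH:7]=[CH:4]\OC(F)(F)F`, which bears C4 and C7.

Take the drawing slowly. In partner A, N1 carries a formal positive charge and a methyl group, and it is joined by a double bond to C3, a methylene end. N9 carries the formal negative charge and the trifluoroacetyl group. In partner B, C7 carries a methyl group, C4 carries the trifluoromethoxy group, and the two carbons are joined by a double bond. Two bonds form, C3-C7 and N9-C4. C3-N1 drops to a single bond, and C7-C4 drops to a single bond as well. The product holds a five-membered ring.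

Now the forecaster's line of thought. It reasoned that the trifluoroacetyl group would pull charge off N9 into the carbonyl. It reasoned that the oxygen on C4 would still push some electron density onto C7, even as a weak donor. The forecaster expected C7 to be the nucleophilic end of partner B and C3 the electrophilic end of partner A. N9 should then close onto C4 as the weaker donor. On the lengths, the forecaster expected C3-C7 to be the more advanced bond and N9-C4 the longer one. It judged that the electronic match between the partners would be modest. It reasoned that the price of bringing the two partners together would already be largely paid in the starting complex. From these thoughts it guessed a value for the barrier and a length for each forming bond. The forecaster expected one forming bond to be fairly advanced and the other to lag, and it concluded that the transition state would be central overall.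

Now we can turn to the calculation. The level is ωB97M-V/def2-TZVP//B3LYP-D3(BJ)/def2-SVP in the gas phase, the energies are given in free energy (harmonic, 1 M) and a barrier is counted from the complex of the two partners, unless something else is named. The transition state computed for this step is the endo one. The saddle point has a single imaginary frequency of 379i cm-1, and along the path the bonds change in one stage. Of the stretching of the two forming bonds in the imaginary mode, C3-C7 makes up 77%.

What does it cost to reach that point? Start with the two partners, each bent into its transition-state shape. The electronic distortion energy of partner B at B3LYP-D3(BJ)/def2-SVP in the gas phase, 11.1 kcal/mol, is smaller than that of partner A, 16.7 kcal/mol. The energy balance of that split runs like this: the 16.7 kcal/mol of electronic energy to distort partner A, the 11.1 kcal/mol of electronic energy to distort partner B and the electronic interaction energy of -19.5 kcal/mol between them add up to the barrier of 8.3 kcal/mol in electronic energy above the separated molecules at B3LYP-D3(BJ)/def2-SVP in the gas phase.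

The barrier you asked about comes next, and the calculation gives a 21.1 kcal/mol barrier above the complex of the two partners, in free energy (harmonic, 1 M) at ωB97M-V/def2-TZVP//B3LYP-D3(BJ)/def2-SVP in the gas phase. The blind forecast of 20.5 kcal/mol for the barrier in free energy (harmonic, 1 M) above the complex of the two partners at ωB97M-V/def2-TZVP//B3LYP-D3(BJ)/def2-SVP in the gas phase turned out 0.6 kcal/mol too low, which counts as a hit. The step as a whole comes with a -32.1 kcal/mol reaction energy between the minima at the two ends of the path, in free energy (harmonic, 1 M) at ωB97M-V/def2-TZVP//B3LYP-D3(BJ)/def2-SVP in the gas phase.

Back to the geometry of the saddle point. The optimised structure has C3-C7 at 2.15 Å at the transition state, and the forecast of 2.12 Å for C3-C7 turned out 0.03 Å too short, which counts as a hit. For the other forming bond the computed structure has N9-C4 at 2.29 Å. The forecast of 2.48 Å for N9-C4 turned out 0.19 Å too long. The finished ring has C3-C7 at 1.55 Å at the product end of the path and N9-C4 at 1.45 Å.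

How far have the bonds come at the saddle point? The charges are IAO charges and the bond orders are of Wiberg's kind, in the IAO basis, at B3LYP-D3(BJ)/def2-SVP. The two forming bonds carry a bond order of 0.40 for C3-C7 at the transition state and a bond order of 0.27 for N9-C4. The two bonds drawn double in the partners carry a bond order of 1.38 for C3-N1 and a bond order of 1.49 for C7-C4. C3-C7 has made 40% of its change in bond order, and N9-C4 has made 26% of its change in bond order. On average the two forming bonds stand at 33% of their change in bond order. The calculation also reports a synchronicity of 0.79 at the transition state. The blind forecast that the transition state would be central does not hold: the saddle point is early.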